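A benzimidazole and a pyrimidine are joined directly, ring nitrogen to ring carbon, and an amino link leads from the pyrimidine through a methyl-bearing carbon to a piperidine ring in `[C:6]([N:3]1[CH2:7]CC[C@@H]([C@H](C)Nc2nc(-n3c4ccccc4nc3)ccn2)[CH2:5]1)(=[O:4])[NH:1][CH3:2]`, case A. The piperidine nitrogen N3 holds the carbonyl carbon C6, which also carries O4 and N1, and N1 holds a hydrogen and the methyl carbon C2. In `c1(cc(ccc1F)F)C1[CH2:14][N:13]([C@@](CCCN)(C=1)c1ccccc1)[C:12]([N:9]([CH3:10])[CH3:11])=[O:8]`, case B, a pyrroline ring holds a phenyl ring and an aminopropyl chain on one carbon and a difluorophenyl ring on an alkene carbon. Its ring nitrogen N13 holds C12, which also carries O8 and N9, and N9 holds the methyl carbons C10 and C11.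

The step, each time, is a turn about the bond from carbon to nitrogen in a urea. At both axes, C6-N3 and C12-N9, the turning nitrogen holds the carbonyl carbon and two further carbons. The difference lies in those carbons: C5 and C7 belong to the piperidine ring, whereas C10 and C11 are separate methyl groups. The partner nitrogens differ as well, with N1 holding a hydrogen and a methyl group and N13 standing in the pyrroline ring. Both geometries and energies come from OrbMol v2 (a neural network potential). Case A comes first. In the starting form C5 of case A stands on the side of O4, and in the final form C7 does. Counting starts at the starting form, with gas-phase electronic energy. The path crosses a saddle point 7.5 kcal/mol above the start for case A. One starting conformer of each molecule was followed. The end of case A lies at 0.2 kcal/mol against the start, which counts as level. The torsions trace the turn. In the starting form the torsion O4-C6-N3-C7 of case A is about 160°, at the top of the barrier 60°, in the final form about 5°. The dihedral angle O4-C6-N3-C5 of case A is about 10° in the starting form, -65° at the top of the barrier and about -165° in the final form. At the top of the barrier both groups on N3 of case A lean toward O4, one on each face of the carbonyl plane. In the starting form C6-N3 of case A is 1.38 Å, at the top of the barrier 1.44 Å, in the final form 1.37 Å. The other carbon-nitrogen bond of the urea is followed as well. C6-N1 of case A reads 1.35 Å at the top of the barrier, against 1.37 Å in the starting form and 1.38 Å in the final form. The total of the bond angles around N3 of case A is 353° in the starting form, about 335° at the top of the barrier and 359° in the final form. In the starting form the twist about N1-C6 (zero when flat) of case A is about 10°, at the top of the barrier about 0°, in the final form about 10°. The potential was built to copy ωB97M-V with def2-TZVPD.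

Case B follows in the same order. C11 and C10 of case B trade places: C11 is on the side of O8 in the starting form, C10 in the final form. Its turn runs through a saddle point 1.4 kcal/mol above the start for case B. The end minus the start of case B comes to 0.4 kcal/mol, and the two count as level. The dihedral angle O8-C12-N9-C11 of case B is about 10° in the starting form, 59° at the top of the barrier and about 120° in the final form. The torsion angle O8-C12-N9-C10 of case B is about -125° in the starting form, -64° at the top of the barrier and about -15° in the final form. At the top of the barrier C11 and C10 of case B straddle the carbonyl plane and lean toward O8. At the top of the barrier C12-N9 of case B comes to 1.44 Å; it is 1.39 Å in the starting form and 1.39 Å in the final form. C12-N13 of case B is 1.39 Å in the starting form, 1.35 Å at the top of the barrier and 1.39 Å in the final form. C12-O8 of case B stays at 1.22 Å throughout. The sum of the three bond angles at N9 of case B goes from 347° in the starting form to about 330° at the top of the barrier and to 345° in the final form. In the starting form the tilt about C12-N13, counted from flat, of case B is about 10°, at the top of the barrier about 0°, in the final form about 10°. A single way over the top was computed in each molecule, and more may exist. Set side by side, the paths give one comparison. The barrier of case A is 6.1 kcal/mol higher than that of case B. That comparison takes in the piperidine ring at one axis and the pair of methyl groups at the other, together with everything beyond them. These molecules differ in more than the groups next to the axis.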